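`COC(=O)[C@@]1(SC)C[C@H:7]2[N:8]=[N:2][C@:3]1(C)[N:5]=[N:6]2`

What is actually drawn? C3 carries a methyl group and is bonded to a quaternary carbon that holds a methyl ester and a methylthio group. A methylene group links that quaternary carbon to C7, and C7 carries a hydrogen. Two azo bridges join C3 to C7: N2 and N8 in one, N5 and N6 in the other. The step as drawn is `COC(=O)[C@@]1(SC)C[C@H:7]2[N:8]=[N:2][C@:3]1(C)[N:5]=[N:6]2>>COC(=O)[C@@]1(SC)C[CH:7]=[N:8][N:2]=[C:3]1C.[N:6]#[N:5]`.

As drawn, from left to right, this step is a retro-Diels-Alder loss of dinitrogen from the bicyclic adduct of an azine and an alkene.

Two bonds break as drawn: C3-N5 and N6-C7. N5-N6 becomes the triple bond of dinitrogen, C3-N2 and C7-N8 each rise to a double bond, and N8-N2 drops to a single bond. The ring left in `COC(=O)[C@@]1(SC)CC=NN=C1C` has six atoms.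

The forecaster reasoned that the stability of dinitrogen and the conjugation gained in the ring would drive the step hard; it concluded that the transition state should be early. The forecaster reasoned that C3 would bear partial radical or cationic character better than C7, so C3-N5 should lengthen before N6-C7. It expected one concerted motion through a single transition state, with no intermediate. The forecaster judged what the barrier should be for a bicyclic azo compound with an unsaturated bridge to accept conjugation.

Now to the path, with its terms fixed: unless something else is named, an energy here is an electronic energy at B3LYP-D3(BJ)/def2-SVP in the gas phase, and a barrier is counted from the minimum at the reactant end of the path. The charges are IAO charges and the bond orders are of Wiberg's kind, in the IAO basis.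

How long are C3-N5 and N6-C7 at the foot of the path? At 1% of the stretch of the path in which the bonds change the electronic energy at B3LYP-D3(BJ)/def2-SVP in the gas phase is 1.4 kcal/mol above the minimum at the reactant end of the path, with C3-N5 at 1.56 Å (bond order 0.89), N6-C7 at 1.52 Å (0.92).

Where does the transition state lie? The transition state comes at 28% of the stretch of the path in which the bonds change. The blind forecast that the transition state would be early does not hold: the two breaking bonds have made 41% of their change in bond order at the transition state, on average: by that measure (under 40% early, over 60% late) it is central; where it lies on the way, in per cent of the stretch, is another measure.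

Does C3-N5 really go before N6-C7? C3-N5 reaches half of its change at 34% of the stretch of the path in which the bonds change, and N6-C7 reaches half of its change at 35% of that stretch. At the transition state, C3-N5 and N6-C7 are about equally far along. As to the sequence, the blind forecast that C3-N5 would change before N6-C7 along the path does not hold: along the path C3-N5 and N6-C7 change together.

How high is the barrier, then? The calculation gives a barrier of 11.4 kcal/mol in electronic energy above the minimum at the reactant end of the path at ωB97M-V/def2-TZVP//B3LYP-D3(BJ)/def2-SVP in the gas phase. Beside it stands a barrier of 8.4 kcal/mol in electronic energy above the minimum at the reactant end of the path at B3LYP-D3(BJ)/def2-SVP in the gas phase. The blind forecast of 32.0 kcal/mol for the barrier in electronic energy above the minimum at the reactant end of the path at B3LYP-D3(BJ)/def2-SVP in the gas phase came out 23.6 kcal/mol too high.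

And how many stages does the path pass through? The blind forecast that the path would run in one stage holds: the path has a single stage.

What remains of C3-N5 and N6-C7 at the last point worth checking? At 95% of the stretch of the path in which the bonds change the electronic energy at B3LYP-D3(BJ)/def2-SVP in the gas phase is 21.3 kcal/mol below the minimum at the reactant end of the path, with C3-N5 at 2.40 Å (bond order 0.06), N6-C7 at 2.47 Å (0.05). At 95% of that stretch the path is not yet at its end: the energy there lies 18.1 kcal/mol above the minimum at the product end of the path. The calculation gives a -39.4 kcal/mol reaction energy in electronic energy between the minima at the two ends of the path at B3LYP-D3(BJ)/def2-SVP in the gas phase.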